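In which ring of atoms do the bonds change? It is the ring on the left of this reaction: `C[C@@H:1]1[C:6](=O)[O:2][CH2:5]1>>C[CH:1]=[CH2:5].O=[C:6]=[O:2]`. The steps of one class all share one pattern of changing bonds between the same elements; in this step a carbon-carbon bond breaks, a carbon-oxygen bond breaks, a carbon-carbon single bond becomes a double bond and a carbon-oxygen single bond becomes a double bond; the members are steps that start from one molecule, taken from two public data sets and computed anew. The sorting looks at the changing bonds and at which of them share an atom, at nothing beyond in the molecule; the members hold up to 9 non-hydrogen atoms.

What is the starting molecule? It is `C[C@H:1]1[CH2:5][O:2][C:6]1=O`, a lactone, which is a cyclic ester, with a four-membered ring. Its ring atoms are C1, C6, O2 and C5, joined by the bonds C1-C6, O2-C6, C5-O2 and C1-C5. The same four atoms make up the ring of the reacting atoms at the saddle point.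

What sits on these atoms? C1 bears a methyl group and one hydrogen, and it is the stereocentre of the molecule. C5 is a methylene carbon. C6 is the carbonyl carbon of the ester, with a doubly bonded oxygen outside the ring. O2 is the ring oxygen of the ester.

Which bonds are lost? C1-C6 breaks and C5-O2 breaks, and the ring opens into two separate molecules.

What is new in those two molecules? C1-C5 rises to a double bond, which makes propene, `[CH2:5]=[CH:1]C`, where C1 is an alkene carbon and no stereocentre. O2-C6 rises to a double bond, which makes carbon dioxide, `O=[C:6]=[O:2]`, where C6 bears two double bonds to oxygen.

The two barriers are taken from the minimum at the reactant end of the path; one level serves throughout, B3LYP-D3(BJ)/def2-SVP in the gas phase, for geometries and harmonic frequencies too; in this class one molecule passes through the saddle point. A barrier with zero-point energy is the electronic barrier plus the change in the energy that vibrations retain at absolute zero. This step's barrier goes from 40.7 kcal/mol in electronic energy to 37.8 kcal/mol with zero-point energy: by -2.9 kcal/mol. 90 of this class's steps give a median correction of -3.1 kcal/mol; their middle four fifths span -4.0 kcal/mol to -2.4 kcal/mol; the step told here lies inside that range. Taking 3.1 kcal/mol off the electronic barrier of each of these steps gave the one with zero-point energy to within 0.9 kcal/mol in at least four cases in five: the margin to keep. On this step the rule predicts 37.6 kcal/mol, the calculation finds 37.8 kcal/mol, 0.2 kcal/mol away, inside the margin.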